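`C/[C:1]([CH:2]=O)=[C:6](/C)N`

What sits on the reacting atoms? One molecule enters, with a carbon-carbon double bond between C1 and C6. C1 bears a methyl group and a formyl group, whose carbon is C2 and whose hydrogen is H2; C6 bears a methyl group and an amino group. The reaction as drawn is `C/[C:1]([CH:2]=O)=[C:6](/C)N>>C[CH:1]1[C:2](=O)[C:6]1(C)N`.

A class here gathers steps in which the same bonds change; in this step a carbon-carbon bond forms, a carbon-hydrogen bond forms, a carbon-hydrogen bond breaks and a carbon-carbon double bond becomes a single bond; its fellow members are steps that start from one molecule, from a public data set, recomputed here. Of a structure only the changing bonds, and which of them have an atom in common, decide on membership; 9 non-hydrogen atoms is the largest member's size.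

Which bonds to hydrogen change? The C2-H2 bond breaks and the C1-H2 bond forms. H2 ends on C1, the neighbour of the formyl carbon.

Which bonds between carbons change? The C6-C2 bond forms, joining the amino-bearing carbon to the carbonyl carbon, and C6-C1 drops to a single bond.

What is new in the product? It holds a three-membered ring of C1, C2 and C6, a cyclopropanone. C2 is now a ketone carbon between two ring carbons, C1 bears the former H2 and a methyl group, and C6 an amino and a methyl group.

What do the reacting atoms form at the saddle point? There C1, C2, C6 and H2 form a ring of four atoms.

The two barriers told here count from the minimum at the reactant end of the path; in this class one molecule passes through the saddle point; all at B3LYP-D3(BJ)/def2-SVP in the gas phase, the geometries and harmonic frequencies too. Vibrations keep half a quantum each even at absolute zero: the zero-point energy; its change on the way to the saddle point goes into the barrier. This step's barrier: 98.7 kcal/mol in electronic energy, 95.2 kcal/mol with zero-point energy; the correction is -3.5 kcal/mol. 53 steps counted for the class: a median correction of -3.5 kcal/mol, four in five between -4.1 kcal/mol and -2.7 kcal/mol; this step's correction lies inside that range. Taking 3.5 kcal/mol off the electronic barrier of each of these steps gave the one with zero-point energy to within 0.8 kcal/mol in at least four cases in five: the margin to keep. Applied here the rule yields 95.2 kcal/mol, the calculation 95.2 kcal/mol; that leaves 0.0 kcal/mol, which is inside the margin.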